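Look at what sits on the reacting atoms in `[O:2]=[CH:1][CH2:6][SiH3:9]>>[O:2]([CH:1]=[CH2:6])[SiH3:9]`. Four heavy atoms make up the whole molecule on the left. C1 is the carbonyl carbon of an aldehyde: it carries O2 by a double bond, one hydrogen, and C6. C6 is a methylene group next to that carbonyl, and it carries the silyl group, which is Si9 with three hydrogens on it. What else hangs on these atoms? Hydrogens and nothing further: there is no alkyl group, no aryl group and no halogen anywhere, and each of the four heavy atoms takes part in the change. On the right stand the same four heavy atoms in another arrangement. O2 sits between C1 and Si9, C1 and C6 make up a vinyl group, and C6 is a methylene end. The product is a silyl enol ether. The step drawn here, read from left to right, is a 1,3-shift of a silyl group from carbon to oxygen.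

What has to happen, bond by bond? Si9-O2 forms, a new bond from the silicon to the oxygen of the carbonyl group. Si9-C6 breaks, and C6 gives up its silyl group. That makes one bond formed and one broken, with the silicon passing from one end of the chain C6, C1, O2 to the other. Two further bonds change while their atoms stay joined. C6-C1, single on the left, rises to a double bond. C1-O2, double on the left, drops to a single bond. Which atoms keep what they carry? C1 keeps its one hydrogen, C6 keeps its two, and Si9 keeps its three. No hydrogen moves in this step. The carbonyl group of the left-hand structure is gone on the right, and a carbon-carbon double bond stands in its place. The carbon-silicon bond is gone as well, and a silicon-oxygen bond stands in its place. Do you see any formal charge? Each side is neutral on every atom. One molecule goes in, and one molecule comes out, an isomer of it.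

A bond's progress is the share made of its change in Wiberg bond order from end to end of the path; the energies, electronic, in the gas phase, at B3LYP-D3(BJ)/def2-SVP, count from the minimum at the reactant end of the path. This step's barrier is 33.2 kcal/mol and its reaction energy -7.5 kcal/mol. The saddle point in numbers: Si9-O2 1.95 Å (bond order 0.44) and Si9-C6 2.27 Å (bond order 0.41). The 56 steps of its class, computed alike, have a median of 54% for how far the two forming and breaking bonds have come at the saddle point, and eight of ten lie between 52% and 55%; here it is 55% on the mean: this step lies at the upper edge of that span, within a point of its end. Halved at the median of their reaction energies, -7.7 kcal/mol, these steps show a median of 54% at the saddle points of the more downhill half and of 54% in the other half: within a point of each other: in this class the two halves do not part; this step is of the less downhill half. Its class beside two others computed alike, in the order of their median reaction energies; each gives that median and the median of how far the bonds have come at the saddle points: 279 steps of the kind a 1,3-dipolar cycloaddition of a nitrile imine to an alkene: -56.1 kcal/mol, 23%; this step's own class, 56 steps: -7.7 kcal/mol, 54%; 52 steps of the kind a 1,3-borotropic shift of an allylboron compound: +5.4 kcal/mol, 54%. Eight of ten or more of the steps of this step's class keep within 2 points of its median; allow for as much on a next step of the class.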